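Which bonds have to be made, and which broken, on the way across `c1ccc(O[C:7]([CH:1]=[C:6]=[O:4])=[O:9])cc1.CC[CH:8]=[O:5]>>CC[C@@H:8]1[O:9][C:7](Oc2ccccc2)=[CH:1][C:6](=[O:4])[O:5]1`? As drawn, from left to right, this step is a [4+2] cycloaddition of an alpha-oxoketene with a carbonyl compound to a 1,3-dioxin-4-one. You need two new bonds, O9-C8 and C6-O5. And what is broken? Look for a pair of atoms that loses its link entirely and you find none; what you see are changes of bond type. C8-O5 drops to a single bond, and O9-C7 drops to a single bond. C1-C6 drops to a single bond as well, while C7-C1 rises to a double bond.

Now take the molecules one at a time. On the left you have the alpha-oxoketene `[O:4]=[C:6]=[CH:1][C:7](=[O:9])Oc1ccccc1`. Which of its oxygens does the bonding to C8? It is O9, the carbonyl oxygen of the ester group. The phenoxy group stands on C7, C1 carries a single hydrogen, and C6 is the central carbon of the ketene unit. Its partner is `CC[CH:8]=[O:5]`, the aldehyde propanal, with C8 as its carbonyl carbon and O5 as its carbonyl oxygen. An ethyl group and a hydrogen stand on C8.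

What do you have on the right? One molecule, `CC[C@H:8]1[O:5][C:6](=[O:4])[CH:1]=[C:7](Oc2ccccc2)[O:9]1`, built on a six-membered ring. Where are O9 and O5 now? Both are ring atoms bonded to C8, and C8 is a stereocentre, drawn with one configuration.

Geometries, harmonic frequencies and energies are all computed at B3LYP-D3(BJ)/def2-SVP in the gas phase; for both reaction energies the reactant side's energy is taken off the product side's: a difference between the separate, relaxed molecules of the two sides; the class is one in which two molecules become one. In electronic energy the reaction energy is -21.6 kcal/mol, with zero-point energy -16.5 kcal/mol: this step's correction comes to +5.1 kcal/mol. The correction is a change in zero-point energy, the energy that every vibration keeps even at absolute zero: where two molecules join, part of their translation and rotation turns into new vibrations, which add to the product side's zero-point energy. Over 22,029 computed steps of every class in which two molecules become one (up to 28 non-hydrogen atoms), the median correction is +4.5 kcal/mol, four in five from +3.4 kcal/mol to +5.6 kcal/mol; a step of an unknown class can go by this: add 4.5 kcal/mol to its electronic reaction energy, give or take 1.1 kcal/mol. That count is mostly of cycloadditions, though, and a whole class of any kind can lie outside its margin. Within the class, over 473 counted steps, the correction has its median at +5.1 kcal/mol; +4.4 kcal/mol to +6.4 kcal/mol holds four of five; this step lies inside that range. The class's rule gives a further step's reaction energy with zero-point energy as its electronic reaction energy plus 5.1 kcal/mol, give or take 1.3 kcal/mol, that range's farthest reach from its median; the two margins come from how far the corrections scatter; the error of the level itself is in neither. Worked on this step, the rule by the count of molecules gives -17.1 kcal/mol; computed: -16.5 kcal/mol; 0.6 kcal/mol apart, inside the count's margin of 1.1 kcal/mol. The class's rule on this step: -21.6 kcal/mol plus 5.1 kcal/mol gives -16.5 kcal/mol, which is the computed value to the tenth; on this step the class's rule is the closer of the two.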